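`FC(F)(F)[C:1]#[CH:9].Cl[B:2](Cl)[Cl:3]`

Notes on this one, structures first. C1 carries the trifluoromethyl group, and C9 is the terminal alkyne carbon, still holding its hydrogen. Boron B2 has three chlorines on it and nothing else.

Drawn out, the step is `FC(F)(F)[C:1]#[CH:9].Cl[B:2](Cl)[Cl:3]>>FC(F)(F)/[C:1](=[CH:9]/[B:2](Cl)Cl)[Cl:3]`. As drawn, from left to right, this step is a haloboration of an alkyne, boron and the halogen adding to one side over four centres. Reading the two sides against each other: C9-B2 forms, C1-Cl3 forms and B2-Cl3 breaks. One chlorine moves from boron to C1, and boron ends up on C9. The hydrogen stays on C9 and the trifluoromethyl group stays on C1. C9-C1 is drawn triple on the left and double on the right.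

What should such a step cost? The forecaster reasoned that the trifluoromethyl group would deactivate the triple bond toward boron. It thought the contact between the empty boron orbital and the pi system would be weak. The forecaster pictured a cyclic saddle point with the chlorine partly transferred as chloride. With no solvent to help, that charge separation should push the barrier up. On the overall energy, the forecaster argued that turning an alkyne pi bond into two sigma bonds should release energy. It expected the loss of a strong boron-chlorine bond to temper this. The step was expected to run downhill on balance.

Now the main question for these notes: what does "the barrier" mean for this one saddle point? There are several honest numbers for it, so fix the convention before quoting any. Barriers are counted from the separated molecules; unless something else is named they are given in electronic energy, in the gas phase, at ωB97M-V/def2-TZVP//B3LYP-D3(BJ)/def2-SVP. On that footing the calculation arrives at a barrier of 24.1 kcal/mol in electronic energy above the separated molecules at ωB97M-V/def2-TZVP//B3LYP-D3(BJ)/def2-SVP in the gas phase. The blind forecast of 27.0 kcal/mol for the barrier in electronic energy above the separated molecules at ωB97M-V/def2-TZVP//B3LYP-D3(BJ)/def2-SVP in the gas phase was 2.9 kcal/mol too high.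

Next, walk through the kinds of energy, starting from that bare value. The first correction brings a barrier of 24.3 kcal/mol in electronic energy with zero-point energy above the separated molecules at ωB97M-V/def2-TZVP//B3LYP-D3(BJ)/def2-SVP in the gas phase. The following rung has a barrier of 24.1 kcal/mol in enthalpy above the separated molecules at ωB97M-V/def2-TZVP//B3LYP-D3(BJ)/def2-SVP in the gas phase. Then the calculation arrives at a barrier of 35.2 kcal/mol in free energy (harmonic, 1 atm) above the separated molecules at ωB97M-V/def2-TZVP//B3LYP-D3(BJ)/def2-SVP in the gas phase. Changing the treatment of the low modes yields a barrier of 36.1 kcal/mol in free energy (low modes after Grimme, 1 atm) above the separated molecules at ωB97M-V/def2-TZVP//B3LYP-D3(BJ)/def2-SVP in the gas phase.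

One definition to keep handy: the standard state of a free energy for dissolved molecules is unit molar concentration of each species. Moving to that state, the harmonic treatment yields a barrier of 33.3 kcal/mol in free energy (harmonic, 1 M) above the separated molecules at ωB97M-V/def2-TZVP//B3LYP-D3(BJ)/def2-SVP in the gas phase. The other treatment of the low modes arrives at a barrier of 34.2 kcal/mol in free energy (low modes after Grimme, 1 M) above the separated molecules at ωB97M-V/def2-TZVP//B3LYP-D3(BJ)/def2-SVP in the gas phase.

Turning to the level of theory, the barrier in electronic energy above the separated molecules in the gas phase, always with the saddle point and the minima on both sides as optimised at B3LYP-D3(BJ)/def2-SVP, comes to 19.8 kcal/mol at B3LYP-D3(BJ)/def2-SVP, 18.9 kcal/mol at B3LYP-D3(BJ)/6-31G(d), 26.3 kcal/mol at M06-2X/def2-TZVP, 26.3 kcal/mol at ωB97X-D/def2-TZVP and 24.1 kcal/mol at ωB97M-V/def2-TZVP. Measured against the level of the geometry itself, going from B3LYP-D3(BJ)/def2-SVP to B3LYP-D3(BJ)/6-31G(d)//B3LYP-D3(BJ)/def2-SVP, in electronic energy in the gas phase, moves the barrier, counted from the separated molecules, by 0.9 kcal/mol, which counts as about the same. Then, going from B3LYP-D3(BJ)/def2-SVP to M06-2X/def2-TZVP//B3LYP-D3(BJ)/def2-SVP, in electronic energy in the gas phase, raises the barrier, counted from the separated molecules, by 6.5 kcal/mol. And going from B3LYP-D3(BJ)/def2-SVP to ωB97X-D/def2-TZVP//B3LYP-D3(BJ)/def2-SVP, in electronic energy in the gas phase, raises the barrier, counted from the separated molecules, by 6.5 kcal/mol.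

Last, where the step leads. The path ends with a -18.5 kcal/mol reaction energy in electronic energy between the minima at the two ends of the path at ωB97M-V/def2-TZVP//B3LYP-D3(BJ)/def2-SVP in the gas phase. The step also has a -21.5 kcal/mol reaction energy in electronic energy between the separate, relaxed molecules of the two sides at ωB97M-V/def2-TZVP//B3LYP-D3(BJ)/def2-SVP in the gas phase. The blind forecast of -15.0 kcal/mol for the reaction energy in electronic energy between the separate, relaxed molecules of the two sides at ωB97M-V/def2-TZVP//B3LYP-D3(BJ)/def2-SVP in the gas phase was 6.5 kcal/mol too high.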